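What can be read off the drawings before any energy is asked for? In `CO[c:9]1[cH:7][cH:6]o[cH:2]1` a methoxy group sits on C9, next to the ring terminus C2, and the ring oxygen joins C2 and C6. In `COC(=O)[CH:5]=[O:3]` a methyl ester group sits on C5, the carbon of the aldehyde group whose oxygen is O3. In the product `COC(=O)[C@@H:5]1[C@@H:2]2O[C@@H:6]([CH:7]=[C:9]2OC)[O:3]1` C2-C5 forms and C6-O3 forms. The reacting atoms make a ring of six atoms at the transition state, in the exo shape, with the ester carbonyl group s-trans to the reacting C5-O3 double bond.

How high should the climb be? The forecaster reasoned that the methoxy group would push electron density toward C2. It reasoned that the ester group would make C5 electrophilic, so that the pairing should bring the barrier down. The forecaster thought that the arrangement would forgo further help, and that the barrier should end up middling. For the reaction energy, the forecaster argued that the stabilisation given up in the furan and the carbonyl group would be only partly repaid by the two new bonds.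

A convention is needed before any value: energies are given in electronic energy at ωB97M-V/def2-TZVP//B3LYP-D3(BJ)/def2-SVP in the gas phase, unless something else is named, and a barrier is counted from the separated molecules. On that footing the saddle point stands at a 13.0 kcal/mol barrier in electronic energy above the separated molecules at ωB97M-V/def2-TZVP//B3LYP-D3(BJ)/def2-SVP in the gas phase. The blind forecast of 19.0 kcal/mol for the barrier in electronic energy above the separated molecules at ωB97M-V/def2-TZVP//B3LYP-D3(BJ)/def2-SVP in the gas phase was 6.0 kcal/mol too high. Across the whole step the calculation finds a -9.2 kcal/mol reaction energy in electronic energy between the separate, relaxed molecules of the two sides at ωB97M-V/def2-TZVP//B3LYP-D3(BJ)/def2-SVP in the gas phase. As to that quantity, the blind forecast of -6.0 kcal/mol for the reaction energy in electronic energy between the separate, relaxed molecules of the two sides at ωB97M-V/def2-TZVP//B3LYP-D3(BJ)/def2-SVP in the gas phase was 3.2 kcal/mol too high.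

Which kind of energy is meant? With vibrations included, going from electronic energy to electronic energy with zero-point energy at B3LYP-D3(BJ)/def2-SVP in the gas phase raises the barrier, counted from the separated molecules, by 1.9 kcal/mol. One kind further on, going from electronic energy to enthalpy at B3LYP-D3(BJ)/def2-SVP in the gas phase raises the barrier, counted from the separated molecules, by 1.1 kcal/mol. The harmonic treatment yields a 28.0 kcal/mol barrier in free energy (harmonic, 1 atm) above the separated molecules at ωB97M-V/def2-TZVP//B3LYP-D3(BJ)/def2-SVP in the gas phase. What is done about soft vibrations? In the treatment after Grimme each vibration's entropy lies between that of a harmonic oscillator and that of a free rotor, closer to the rotor the softer the vibration, while zero-point energy and enthalpy stay harmonic. The result is a 28.8 kcal/mol barrier in free energy (low modes after Grimme, 1 atm) above the separated molecules at ωB97M-V/def2-TZVP//B3LYP-D3(BJ)/def2-SVP in the gas phase. Changing the standard state leaves a 26.9 kcal/mol barrier in free energy (low modes after Grimme, 1 M) above the separated molecules at ωB97M-V/def2-TZVP//B3LYP-D3(BJ)/def2-SVP in the gas phase.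

From where is the count taken? Starting at the other zero, the same saddle point has a 19.3 kcal/mol barrier in electronic energy above the complex of the two partners at ωB97M-V/def2-TZVP//B3LYP-D3(BJ)/def2-SVP in the gas phase.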